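`C[N-:6][N+:1]#[C:9]c1c(F)c(F)c(F)c(F)c1F.C1C[C:2](=[O:7])C1`

A methyl group sits on N6 and a pentafluorophenyl ring sits on C9 in the reaction as drawn: `C[N-:6][N+:1]#[C:9]c1c(F)c(F)c(F)c(F)c1F.C1C[C:2](=[O:7])C1>>C[N:6]1[N:1]=[C:9](c2c(F)c(F)c(F)c(F)c2F)[O:7][C:2]12CCC2`. The step drawn here, read from left to right, is a 1,3-dipolar cycloaddition of a nitrile imine to a carbonyl group. Two molecules stand on the left. One is the nitrile imine, a chain of three atoms, N6, N1 and C9, with a formal negative charge on N6, a formal positive charge on N1 and a triple bond between N1 and C9. N1 carries no group of its own. The aryl ring on C9 has a fluorine on each of its five remaining carbons, and two of those fluorines stand on the ring carbons directly beside the one bonded to C9. The other molecule is cyclobutanone, a four-membered carbon ring in which C2 is the carbonyl carbon and O7 is the carbonyl oxygen. One molecule stands on the right, and it carries no formal charge. Two bonds form: C9-O7 joins the carbonyl oxygen to the carbon bearing the aryl ring, and N6-C2 joins the nitrogen bearing the methyl group to the carbonyl carbon. The triple bond C9-N1 drops to a double bond, and O7-C2 drops to a single bond. The new five-membered ring is made up of N6, N1, C9, O7 and C2. C2 is now a spiro carbon, shared between that ring and the four-membered ring. Each reaction energy is the difference between the separate, relaxed molecules of the two sides: what the product side has, less what the reactant side has; in this class two molecules become one; a single level serves throughout, B3LYP-D3(BJ)/def2-SVP in the gas phase, for geometries and harmonic frequencies too; each species counts as an ideal gas at 1 atm, 298.15 K. The correction of this step is +19.7 kcal/mol: its reaction energy is -48.4 kcal/mol in electronic energy and -28.7 kcal/mol in free energy. Two molecules end as one, so free motion has turned into vibration: the entropy term alone comes to +16.5 kcal/mol; beside the entropy term stands +3.2 kcal/mol of zero-point energy and thermal enthalpy. Whatever the class, over 22,021 computed steps in which two molecules become one, the largest with 28 non-hydrogen atoms, the corrections centre on a median of +18.1 kcal/mol, with four in five between +16.1 kcal/mol and +19.7 kcal/mol; for a similar step of a class not counted here: add 18.1 kcal/mol to its electronic reaction energy; margin 2.0 kcal/mol. The margin is too narrow for some kinds of joining, though, whose correction is only about 15 kcal/mol. Set apart as this class, 67 counted steps show a median correction of +19.0 kcal/mol, with +17.7 kcal/mol to +20.1 kcal/mol for four in five; this step's own correction lies inside that range. On a further step of the class the estimate of the reaction energy in free energy is its electronic reaction energy plus 19.0 kcal/mol, give or take 1.3 kcal/mol, that range's farthest reach from its median; both margins are on the correction between the two kinds of energy, neither on the level's own error. This step by the coarser rule: -30.3 kcal/mol, against -28.7 kcal/mol from the calculation, a gap of 1.6 kcal/mol, inside that rule's margin of 2.0 kcal/mol. The class's rule on this step: -48.4 kcal/mol plus 19.0 kcal/mol gives -29.4 kcal/mol, 0.7 kcal/mol from the computed -28.7 kcal/mol, inside the class's margin of 1.3 kcal/mol; the nearer estimate is the class's.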